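Groups at the reacting atoms first, straight off the drawing: `COC(=O)[C:8]1=[C:2](c2ccc(Cl)cc2)[C@@H:3]2O[C@H:4]1[CH:1]=[CH:9]2>>COC(=O)[c:8]1[c:2](-c2ccc(Cl)cc2)[cH:3]o[cH:4]1.[CH:9]#[CH:1]`. C8 carries the methyl ester through its carbonyl carbon, and C2, its partner in the ring double bond, carries the para-chlorophenyl group. Those are the only substituents on the reactant apart from hydrogens. C3 and C4 are the two bridgeheads: each has one hydrogen, and each is bonded to the bridging oxygen. C3 is bonded to C2, the aryl-bearing carbon, and C4 to C8, the ester-bearing carbon. C1 and C9 are the two carbons of the other ring double bond, each with one hydrogen and no other group.

The step drawn here, read from left to right, is a retro-Diels-Alder loss of an alkyne from a 7-oxanorbornadiene to a furan.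

Now the bookkeeping. The carbon skeleton of the reactant is a six-membered ring, C2, C3, C9, C1, C4, C8 in that order, with the oxygen spanning C3 and C4. That oxygen also closes a five-membered ring with C3, C2, C8 and C4, and those five atoms stay on as the furan. Two bonds break: C3-C9 and C4-C1. Nothing forms between atoms that were apart; the remaining changes are changes of bond order. C1-C9 rises to a triple bond, and this two-carbon fragment leaves as acetylene, with its two hydrogens and nothing else. Inside the five-membered ring, C3-C2 rises to a double bond, C8-C4 rises to a double bond, and C2-C8 drops to a single bond.

In the furan the oxygen is flanked by C3 and C4, each still with its hydrogen. The aryl group stays on C2 and the ester stays on C8, so the two groups end up on neighbouring ring carbons, as they started. The two breaking bonds differ in their surroundings as drawn: C3-C9 ends at the bridgehead bonded to the aryl-bearing carbon, C4-C1 at the bridgehead bonded to the ester-bearing carbon. How far have C3-C9 and C4-C1 come at the saddle point, and where does that stand among steps of the same class?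

Energies are electronic, at B3LYP-D3(BJ)/def2-SVP in the gas phase, counted from the minimum at the reactant end of the path; how far a bond has come means the share made of its change in Wiberg bond order between the path's two ends. The step has a barrier of 37.8 kcal/mol and a reaction energy of +11.8 kcal/mol. The saddle point has C3-C9 at 2.22 Å (bond order 0.36) and C4-C1 at 2.09 Å (bond order 0.42). The 90 steps of its class, computed alike, have a median of 60% for how far the two breaking bonds have come at the saddle point, and eight of ten lie between 59% and 62%; here it is 60% on the mean: this step lies at that median. Of these steps the half with a reaction energy of +11.2 kcal/mol or under has its saddle points at a median of 60%, the other half at 61%: in this class the two halves do not part clearly; this step is of the more uphill half. Three classes, computed alike and ordered by their median reaction energies, each with that median and, behind it, the median of how far the bonds have come at its saddle points: an allylboration of an aldehyde, 67 steps: -36.4 kcal/mol, 38%; a four-electron ring opening of a 2H-oxete, 209 steps: -27.6 kcal/mol, 48%; this step's class, 90 steps: +11.2 kcal/mol, 60%.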